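`CC(C)(C)[C:6](=[O:4])[N-:5][N+:8]#[C:2]C#N`

I start with the structures. A tert-butyl group sits on C6, and C6 carries the carbonyl oxygen O4. N5 bears the negative charge and is joined to C6. N8 bears the positive charge and is triply bonded to C2. C2 carries a cyano group. Here is the step: `CC(C)(C)[C:6](=[O:4])[N-:5][N+:8]#[C:2]C#N>>CC(C)(C)[c:6]1[o:4][c:2](C#N)[n:8][n:5]1`.

The step drawn here, read from left to right, is a ring closure of an N-acyl nitrile imine to a 1,3,4-oxadiazole.

O4 and C2 are the atoms that join, so C2-O4 forms. The product has a five-membered ring, with the tert-butyl group and the cyano group on its two carbons. Now my questions. How high is the barrier of this step? What happens to that number when I change the kind of energy? From which point do I count it?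

I need a convention before any number. Here, energies are given in electronic energy at ωB97M-V/def2-TZVP//B3LYP-D3(BJ)/def2-SVP in the gas phase and a barrier is counted from the reactant at its lowest located minimum, unless something else is named.

I begin with the bare electronic energy. The saddle point stands at a 5.8 kcal/mol barrier above the reactant at its lowest located minimum, in electronic energy at ωB97M-V/def2-TZVP//B3LYP-D3(BJ)/def2-SVP in the gas phase.

Zero-point energy is my next stop, and I write down a 5.0 kcal/mol barrier above the reactant at its lowest located minimum, in electronic energy with zero-point energy at ωB97M-V/def2-TZVP//B3LYP-D3(BJ)/def2-SVP in the gas phase. Enthalpy comes after it, and I note a 4.5 kcal/mol barrier above the reactant at its lowest located minimum, in enthalpy at ωB97M-V/def2-TZVP//B3LYP-D3(BJ)/def2-SVP in the gas phase. I also want that shift from the geometry level. At B3LYP-D3(BJ)/def2-SVP in the gas phase, enthalpy in place of electronic energy lowers the barrier, counted from the reactant at its lowest located minimum, by 1.3 kcal/mol.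

The calculation gives a 5.7 kcal/mol barrier above the reactant at its lowest located minimum, in free energy (harmonic, 1 atm) at ωB97M-V/def2-TZVP//B3LYP-D3(BJ)/def2-SVP in the gas phase. Then I turn to the treatment of the low modes, and I take a 5.4 kcal/mol barrier above the reactant at its lowest located minimum, in free energy (low modes after Grimme, 1 atm) at ωB97M-V/def2-TZVP//B3LYP-D3(BJ)/def2-SVP in the gas phase.

The standard state remains. The standard state of a free energy for a dissolved species is the reference concentration to which that free energy is referred. I switch the reference and read a 5.7 kcal/mol barrier above the reactant at its lowest located minimum, in free energy (harmonic, 1 M) at ωB97M-V/def2-TZVP//B3LYP-D3(BJ)/def2-SVP in the gas phase. With the low modes treated as before, I read a 5.4 kcal/mol barrier above the reactant at its lowest located minimum, in free energy (low modes after Grimme, 1 M) at ωB97M-V/def2-TZVP//B3LYP-D3(BJ)/def2-SVP in the gas phase.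

Now the starting point. This step has one reactant molecule. The minimum at the reactant end of the path is a starting point of its own. From there I count a 5.8 kcal/mol barrier above the minimum at the reactant end of the path, in electronic energy at ωB97M-V/def2-TZVP//B3LYP-D3(BJ)/def2-SVP in the gas phase.

Where does the step lead? The path ends with a reaction energy of -44.4 kcal/mol between the minima at the two ends of the path, in electronic energy at ωB97M-V/def2-TZVP//B3LYP-D3(BJ)/def2-SVP in the gas phase. I also note a reaction energy of -29.5 kcal/mol between the minima at the two ends of the path, in electronic energy at B3LYP-D3(BJ)/def2-SVP in the gas phase.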